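Which groups sit on the reacting atoms, and what is the step as drawn? It is `CCOC(=O)C[C@@:1]1([Cl:9])[N:4]=[N:6]1>>CCOC(=O)C[C:1][Cl:9].[N:4]#[N:6]`.

The step drawn here, read from left to right, is a loss of dinitrogen from a diazirine to a carbene.

What does the reacting carbon carry? C1 bears a chlorine, Cl9, and a methylene group, and that methylene carbon is bonded to the carbonyl carbon of an ethyl ester. The ester group stands one atom away from C1. N4 and N6 carry no substituent: each is bonded only to C1 and to the other nitrogen.

What is the reactant? The molecule `CCOC(=O)CC1(Cl)N=N1` has a ring of three atoms, one carbon and two nitrogens, with a double bond between the two nitrogens.

Which bonds are gone on the product side? C1-N4 and C1-N6 break, and the ring opens with them.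

Which bond is new? No bond forms between atoms that were apart in the reactant. N4-N6 is double in the ring and triple in `N#N`, the free dinitrogen.

What is left at C1? In the carbene `CCOC(=O)C[C:1][Cl:9]`, C1 has two bonded neighbours where the reactant gave it four, and it holds no bond to nitrogen.

Where does each atom end up? N4 and N6 end up in one molecule; every carbon, both ester oxygens and Cl9 end up in the other.

The geometries, the harmonic frequencies and the energies all come from one level, B3LYP-D3(BJ)/def2-SVP in the gas phase; the two reaction energies told here are taken between the separate, relaxed molecules of the two sides, as the product side's energy less the reactant side's; throughout this class one molecule becomes two. This step has an electronic reaction energy of 15.1 kcal/mol; with zero-point energy it stands at 10.9 kcal/mol: a correction of -4.2 kcal/mol. The correction is a change in zero-point energy, the energy that every vibration keeps even at absolute zero: two molecules made from one have fewer vibrations together than the one had. Taking every class together, over 8,144 computed steps in which one molecule becomes two, none larger than 24 non-hydrogen atoms, the middle one of the corrections is -3.8 kcal/mol; four in five stay between -5.0 kcal/mol and -2.4 kcal/mol; for a step whose class is not counted, that gives: electronic reaction energy less 3.8 kcal/mol, margin 1.4 kcal/mol. Within the class, over 107 counted steps, the correction has its median at -4.1 kcal/mol; -4.4 kcal/mol to -3.2 kcal/mol holds four of five; this step lies inside that range. The finer rule puts the reaction energy with zero-point energy of a further step of the class at its electronic reaction energy less 4.1 kcal/mol, margin 0.9 kcal/mol, that range's farthest reach from its median; what the margin covers is the correction's spread, not the error of a reaction energy. On this step, by the count of molecules alone, 15.1 kcal/mol less 3.8 kcal/mol gives 11.3 kcal/mol, 0.4 kcal/mol from the computed 10.9 kcal/mol: inside the count's margin of 1.4 kcal/mol. The class's rule, worked likewise: 15.1 kcal/mol less 4.1 kcal/mol gives 11.0 kcal/mol, 0.1 kcal/mol from the computed 10.9 kcal/mol, inside the class's margin of 0.9 kcal/mol; of the two the class's rule lands nearer. On the same geometries the more reliable ωB97M-V/def2-TZVP gives this step an electronic reaction energy of +8.7 kcal/mol.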